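In the diene `[CH2:8]=[CH:2]/[CH:5]=[CH:3]/C` a methyl group sits on C3, and the other end of the diene, C8, is a methylene end. In `[CH2:9]=[CH:6]C(=O)C(C)C` the carbonyl group, which carries an isopropyl group, sits on C6, and C9 is a methylene end. The two molecules react as `C/[CH:3]=[CH:5]/[CH:2]=[CH2:8].CC(C)C(=O)[CH:6]=[CH2:9]>>CC(C)C(=O)[C@H:6]1[C@H:3](C)[CH:5]=[CH:2][CH2:8][CH2:9]1`. The step drawn here, read from left to right, is a Diels-Alder reaction. The bonds C8-C9 and C3-C6 form, C2-C5 rises to a double bond, and C8-C2, C5-C3 and C9-C6 drop to single bonds. The product carries a ring of six carbon atoms, with the methyl group and the isopropyl ketone on neighbouring ring atoms. The transition state in question is exo, with the ketone's carbonyl group s-cis to the C6-C9 double bond.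

The forecaster reasoned that the ketone on C6 would pull electron density from the alkene C6-C9. The forecaster expected a barrier set by that electron-poor alkene and the diene's methyl group, and it thought that the isopropyl ketone would add to the cost of the s-cis approach. The forecaster reasoned that trading two pi bonds for two sigma bonds in a six-membered ring would be strongly favourable. It thought that the methyl group on C3 and the ketone branch on C6 would temper this gain slightly.

Energies are given in electronic energy at ωB97M-V/def2-TZVP//B3LYP-D3(BJ)/def2-SVP in the gas phase and a barrier is counted from the separated molecules, unless something else is named. Counted that way, the calculation gives a 16.1 kcal/mol barrier at ωB97M-V/def2-TZVP//B3LYP-D3(BJ)/def2-SVP in the gas phase, in electronic energy, above the separated molecules. As to this climb, the blind forecast of 22.0 kcal/mol for the barrier in electronic energy above the separated molecules at ωB97M-V/def2-TZVP//B3LYP-D3(BJ)/def2-SVP in the gas phase lies 5.9 kcal/mol over the calculated value. The next kind of energy yields an 18.2 kcal/mol barrier at ωB97M-V/def2-TZVP//B3LYP-D3(BJ)/def2-SVP in the gas phase, in electronic energy with zero-point energy, above the separated molecules. Enthalpy comes next, with a 17.3 kcal/mol barrier at ωB97M-V/def2-TZVP//B3LYP-D3(BJ)/def2-SVP in the gas phase, in enthalpy, above the separated molecules.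

The free energy of activation is the difference in free energy between the transition state and the starting point of the count, taken at a stated temperature and standard state. The first value of this kind is a 31.4 kcal/mol barrier at ωB97M-V/def2-TZVP//B3LYP-D3(BJ)/def2-SVP in the gas phase, in free energy (harmonic, 1 atm), above the separated molecules. The treatment of the low modes brings a 32.0 kcal/mol barrier at ωB97M-V/def2-TZVP//B3LYP-D3(BJ)/def2-SVP in the gas phase, in free energy (low modes after Grimme, 1 atm), above the separated molecules. The change of standard state then brings a 30.1 kcal/mol barrier at ωB97M-V/def2-TZVP//B3LYP-D3(BJ)/def2-SVP in the gas phase, in free energy (low modes after Grimme, 1 M), above the separated molecules. The same standard state with harmonic modes gives a 29.5 kcal/mol barrier at ωB97M-V/def2-TZVP//B3LYP-D3(BJ)/def2-SVP in the gas phase, in free energy (harmonic, 1 M), above the separated molecules.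

The count can also start from the complex of the two partners, the minimum at the reactant end of the path. From that zero the calculation reports a 17.7 kcal/mol barrier at ωB97M-V/def2-TZVP//B3LYP-D3(BJ)/def2-SVP in the gas phase, in electronic energy, above the complex of the two partners. The free-energy count from the same zero stands at a 20.7 kcal/mol barrier at ωB97M-V/def2-TZVP//B3LYP-D3(BJ)/def2-SVP in the gas phase, in free energy (low modes after Grimme, 1 M), above the complex of the two partners.

What remains is where the step leads. The path has a reaction energy of -38.7 kcal/mol at ωB97M-V/def2-TZVP//B3LYP-D3(BJ)/def2-SVP in the gas phase, in electronic energy, between the minima at the two ends of the path. It also has a reaction energy of -34.8 kcal/mol at B3LYP-D3(BJ)/def2-SVP in the gas phase, in electronic energy, between the minima at the two ends of the path. The step has a reaction energy of -45.9 kcal/mol at ωB97M-V/def2-TZVP//B3LYP-D3(BJ)/def2-SVP in the gas phase, in electronic energy, between the separate, relaxed molecules of the two sides. The blind forecast of -38.0 kcal/mol for the reaction energy in electronic energy between the separate, relaxed molecules of the two sides at ωB97M-V/def2-TZVP//B3LYP-D3(BJ)/def2-SVP in the gas phase lies 7.9 kcal/mol over the calculated value.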